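`CO[C:7](=[O:1])[CH-:2][N+:8]#[C:9]c1ccc(F)cc1>>CO[c:7]1[o:1][c:9](-c2ccc(F)cc2)[n:8][cH:2]1`

`COC[C:9]#[N+:8][CH-:2][C:7](OC)=[O:1]>>COC[c:9]1[n:8][cH:2][c:7](OC)[o:1]1`

As drawn, from left to right, either reaction is a ring closure of a C-acyl nitrile ylide to an oxazole.

The 4-fluorophenyl member and the methoxymethyl member share one reacting core. In each starting molecule, O1 is double-bonded to C7, C7 is bonded to C2, C2 to N8, and N8 is triple-bonded to C9. C7 and O1 belong to a methyl ester, with the methoxy group on C7. C2 carries one hydrogen and a formal negative charge, and N8 carries a formal positive charge. The two ends of this chain join: C9-O1 forms, and that is the one new bond. No bond breaks as drawn. C7-O1 drops to a single bond, C2-C7 rises to a double bond, and C9-N8 drops to a double bond. The formal charges on C2 and N8 are gone in the product.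

The one group that differs sits directly on C9, an atom of the new bond. The 4-fluorophenyl member has a benzene ring there, with fluorine opposite the point of attachment. The methoxymethyl member has a methylene carbon there, bearing a methoxy group.

Each product is a neutral five-membered ring of one oxygen, one nitrogen and three carbons. In it, C7 keeps the methoxy group, C2 keeps its hydrogen, and C9 keeps the group that differs.

Each structure is the one optimised in the gas phase, with the solvent model added by a single-point calculation; the zero of both barriers is the reactant at its lowest located minimum; the kind of energy and the level stay the same throughout: electronic energy, at B3LYP-D3(BJ)/def2-SVP; a gap is called only where it is larger than 1.0 kcal/mol.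

The 4-fluorophenyl member's barrier stands at 7.1 kcal/mol and the methoxymethyl member's at 9.3 kcal/mol in the gas phase; the 4-fluorophenyl member's is the lower by 2.2 kcal/mol.

In a conductor-like polarizable continuum model of acetonitrile one finds a barrier of 9.3 kcal/mol for the 4-fluorophenyl member and of 10.3 kcal/mol for the methoxymethyl member; with 1.0 kcal/mol between the two, the barriers are too close to call.

Between the gas phase and the conductor-like model of acetonitrile the two barriers move by +2.2 kcal/mol (the 4-fluorophenyl member) and +1.0 kcal/mol (the methoxymethyl member): the gap (the methoxymethyl member's barrier less the 4-fluorophenyl member's) goes from +2.2 kcal/mol to +1.0 kcal/mol and so moves by 1.2 kcal/mol.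

For the 39 pairs counted in this class, which 40 reactions make up, barriers move by 1.4 kcal/mol in the median, gaps by 0.5 kcal/mol, each taken without its sign; in eight of ten pairs the gap moves by 1.1 kcal/mol at most; where the gap is called in the gas phase, in 22 pairs, the order holds in the conductor-like model of acetonitrile in 14, turns in none and is too close to call in 8; this pair is among those counted.

Turning to a further pair of the class, the gap in the conductor-like model of acetonitrile is estimated as the gap in the gas phase, plus or minus 1.1 kcal/mol in eight cases of ten; against a gap's 0.5 kcal/mol, a barrier's own median move is 1.4 kcal/mol: twice as much or more; these numbers leave aside how near the continuum model comes to the truth.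

Worked on this pair: a move of 1.2 kcal/mol, beyond the allowance of 1.1 kcal/mol; the pair's order, called in the gas phase, comes too close to call in the conductor-like model of acetonitrile.

How often such an estimate holds was counted on some computed cases of the class; for further cases it may hold less often.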